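Start with the drawing and with what sits on the atoms that react: `O=[N+]([O-])c1cccc([C:1]2=[CH:8][CH:3]=[CH:2][CH2:9][S:5](=O)(=O)[CH2:6]2)c1>>O=[N+]([O-])c1cccc([C:1](/[CH:8]=[CH:3]\[CH:2]=[CH2:9])=[CH2:6])c1.O=[S:5]=O`. The step drawn here, read from left to right, is a cheletropic loss of sulfur dioxide from a 2,7-dihydrothiepine 1,1-dioxide to a hexa-1,3,5-triene whose middle double bond is cis along the chain. The reactant is a seven-membered ring of sulfur and six carbons, running S5, C9, C2, C3, C8, C1, C6 and back to S5. S5 is the sulfone centre: it carries two oxo oxygens and has a methylene carbon on each side, C9 and C6. Each of these two carbons bears two hydrogens and no other substituent. C9 is joined to C2, a ring carbon with one hydrogen that belongs to the C2-C3 double bond. C6 is joined to C1, the ring carbon of the C8-C1 double bond. C1 also carries the aryl group, a phenyl ring with a nitro group meta to the point of attachment. C3 and C8 each bear one hydrogen, and the C3-C8 single bond links the two ring double bonds. Two bonds break, both at sulfur: C9-S5 and C6-S5. S5 leaves with its two oxygens as the second product, sulfur dioxide. C2-C3 drops to a single bond, and C8-C1 drops to a single bond. C9-C2, C3-C8 and C1-C6 each rise to a double bond. In the open chain, C9 and C6 are now terminal methylene ends. Measured from the reactant at its lowest located minimum, the two barriers share one level, B3LYP-D3(BJ)/def2-SVP in the gas phase, which also gave geometries and harmonic frequencies; in this class one molecule passes through the saddle point. No vibration is ever at rest; what all of them keep at absolute zero is the zero-point energy, and its change enters the barrier. This step's barrier is 21.2 kcal/mol in electronic energy and 18.5 kcal/mol with zero-point energy: a correction of -2.7 kcal/mol. The class is counted over 109 steps: their median correction is -2.7 kcal/mol, and four in five of them fall between -3.0 kcal/mol and -2.5 kcal/mol; the step told here lies inside that range. Taking 2.7 kcal/mol off the electronic barrier of each of these steps gave the one with zero-point energy to within 0.3 kcal/mol in at least four cases in five: the margin to keep. 21.2 kcal/mol less 2.7 kcal/mol leaves 18.5 kcal/mol; computed: 18.5 kcal/mol; the gap, 0.0 kcal/mol, lies inside the margin. B3LYP-D3(BJ)/def2-SVP puts this step's electronic barrier too low: on the same geometries ωB97M-V/def2-TZVP gives 38.2 kcal/mol.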